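`C[C:5]#[N+:6][C-:8](c1ccco1)[CH:3]=[C:2](C)[CH3:9]>>C/[CH:5]=[N:6]/[C:8](c1ccco1)=[CH:3]\[C:2](C)=[CH2:9]`

`C[C:5]#[N+:6][C-:8](CC#N)[CH:3]=[C:2](C)[CH3:9]>>C/[CH:5]=[N:6]/[C:8](CC#N)=[CH:3]\[C:2](C)=[CH2:9]`

Taken from left to right as drawn, each of the two reactions is a [1,6] shift of hydrogen from a methyl group, cis to the dipole on the far carbon of the vinyl group, to the nitrile carbon of a C-vinyl nitrile ylide, giving a 2-azatriene.

The 2-furyl member and the cyanomethyl member differ in one group, the one on C8: the 2-furyl member has a 2-furyl ring there, joined through the ring carbon next to oxygen, and the cyanomethyl member has a cyanomethyl group, joined through its methylene carbon. The left-hand side of each reaction is a nitrile ylide. N6 carries a formal positive charge and C8 a formal negative charge, and C8 also bears the vinyl group through C3, whose far carbon C2 holds two methyl groups, one of them C9 with H9. The right-hand side of each has no formal charges, its chain running from C9 through C2, C3, C8 and N6 to C5. In both members, H9-C5 forms and H9-C9 breaks. C9-C2 rises to a double bond, C3-C8 rises to a double bond, C2-C3 drops to a single bond, and C5-N6 drops from a triple to a double bond. The changed group stands on C8 on each side, directly on an atom whose bond to C3 changes. N6 stands between C8 and C5, and C3 and C2 stand between C8 and C9.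

Lower means more negative or less positive, and a lower member is named only where the two differ by more than 1.0 kcal/mol; the four numbers rest on the structures optimised at B3LYP-D3(BJ)/def2-SVP, on which the harmonic frequencies are computed at the same level; either member's reaction energy is a difference between the reactant and the product, each at its lowest located minimum: right-hand side less left-hand side; only the kind of energy changes; level and medium stay B3LYP-D3(BJ)/def2-SVP and the gas phase; zero-point correction means adding, for each molecule, the energy that its harmonic vibrations keep at absolute zero.

The 2-furyl member has a reaction energy of -20.5 kcal/mol in electronic energy, the cyanomethyl member one of -22.4 kcal/mol; the two differ by 1.9 kcal/mol, with the cyanomethyl member the lower.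

For the reaction energy in the zero-point-corrected energy the calculation returns -19.5 kcal/mol for the 2-furyl member and -21.2 kcal/mol for the cyanomethyl member; the difference comes to 1.7 kcal/mol, and the lower value belongs to the cyanomethyl member.

Subtracting the 2-furyl member's reaction energy from the cyanomethyl member's gives the energy of a formal exchange: the cyanomethyl member's reaction forwards, the 2-furyl member's backwards.

As the kind of energy changes, the 2-furyl member's reaction energy shifts by +1.0 kcal/mol, the cyanomethyl member's by +1.2 kcal/mol: the difference goes from -1.9 kcal/mol to -1.7 kcal/mol, a change of 0.2 kcal/mol.

For 123 counted pairs from 113 reactions of the class, signs aside, the median is 1.0 kcal/mol for a reaction energy's shift and 0.2 kcal/mol for a difference's change, and 0.3 kcal/mol bounds the change in eight pairs out of ten; a lower member can be named in electronic energy in 88 pairs: in the zero-point-corrected energy the same member is lower in 85, the other in none, and the call is too close in 3; the pairs counted for the class include this pair.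

For a pair of the class that was not counted, the difference in the zero-point-corrected energy can be put equal to the one in electronic energy, a rule that is off by 0.3 kcal/mol or less eight times out of ten; the ranking is kept in 85 of 88 ranked pairs; single reaction energies are shifted at least twice as much, 1.0 kcal/mol against 0.2 kcal/mol in the median; agreement between the two settings is counted; the accuracy of the harmonic treatment is a separate matter.

For this pair the rule is off by 0.2 kcal/mol, a miss within the 0.3 kcal/mol that covers eight pairs in ten; the ranking is the same both times: the cyanomethyl member lies lower in electronic energy and in the zero-point-corrected energy.

How often such an estimate holds was counted on some computed cases of the class; for further cases it may hold less often.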